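`Fc1c(F)c(F)c(/[N:8]=[CH:1]/[CH:2]=[N+:3]=[N-:6])c(F)c1F`

Look at the groups first. N8, the imine nitrogen, carries a pentafluorophenyl group, a benzene ring with fluorine on each of its five free carbons. C1, the imine carbon, bears one hydrogen and one neighbouring carbon, C2. C2 bears one hydrogen as well, and it carries the diazo group: N3 is the inner nitrogen of that group, with a formal plus charge, and N6 is the end nitrogen, with a formal minus charge. The reaction as drawn is `Fc1c(F)c(F)c(/[N:8]=[CH:1]/[CH:2]=[N+:3]=[N-:6])c(F)c1F>>Fc1c(F)c(F)c(-[n:8]2[n:6][n:3][cH:2][cH:1]2)c(F)c1F`.

As drawn, from left to right, this step is a ring closure of an alpha-diazoimine to a 1,2,3-triazole.

The reactant is an open chain of five atoms, N8, C1, C2, N3 and N6, hanging from the fluorinated aryl group. The product is a neutral molecule: a five-membered ring of three nitrogens and two carbons, with the pentafluorophenyl group on a ring nitrogen. One bond forms, N8-N6, and it joins the two ends of the chain. N8-C1 drops to a single bond. C1-C2 rises to a double bond. C2-N3 drops to a single bond. In the product N8 has three neighbours, C1, N6 and the aryl carbon, and the formal charges of N3 and N6 are gone.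

Each barrier stands above the reactant at its lowest located minimum; all barriers rest on electronic energies from B3LYP-D3(BJ)/def2-SVP; the structures are the gas-phase ones throughout, and a solvent model is laid on them in single-point calculations. From a conductor-like polarizable continuum model of acetonitrile to the SMD (solvation model based on density) continuum model of acetonitrile this step's barrier goes from 8.8 kcal/mol to 7.9 kcal/mol, a shift of -0.9 kcal/mol with the change of model. With 92 steps of this class counted, the median of the shifts is -0.6 kcal/mol, and -0.7 kcal/mol to -0.4 kcal/mol is the span of eight in ten; this step belongs to those counted and lies below that span. Where a further step of this class comes in, the class's rule gives that step's barrier in the SMD model of acetonitrile as the one in the conductor-like model of acetonitrile less 0.6 kcal/mol, in most cases within 0.2 kcal/mol (so far does the span reach from its median); the margin takes up the spread of the shift: how near a continuum model comes to a real solvent is another matter. This step's barrier by the rule is 8.8 kcal/mol less 0.6 kcal/mol, which is 8.2 kcal/mol, and the calculation in the SMD model of acetonitrile has 7.9 kcal/mol; the two lie 0.3 kcal/mol apart, outside the margin; with nothing taken off the gap would be 0.9 kcal/mol.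

How often such an estimate holds was counted on some computed cases of the class; for further cases it may hold less often.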